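I start from the ring in which the bonds change, and I write the step out so that I can see it: `[N-:6]=[N+:5]=[O:3].C1C[CH:7]=[C:1](C2OCCO2)C1>>C1C[C@H:7]2[N:6]=[N:5][O:3][C@@:1]2(C2OCCO2)C1`. At the saddle point the reacting atoms form a ring of five: O3, N5, N6, C7 and C1.

Now the drawing. O3 and N6 are the two ends of the three-atom partner, with N5 between them. C1 and C7 are the doubly bonded carbons of a five-membered carbon ring. C1 carries a second ring with two oxygens in it, and C7 carries a hydrogen. O3-C1 forms. N6-C7 forms. That makes two new bonds. C1-C7 drops to a single bond, and O3-N5 drops to a single bond. I take that as settled. The step drawn here, read from left to right, is a 1,3-dipolar cycloaddition of nitrous oxide to an alkene.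

The saddle point and the minima on both sides were optimised at B3LYP-D3(BJ)/def2-SVP. Every other level is a single point on those geometries. Two questions stay open. What does each level do to the barrier from the geometry's own level? And how high is the barrier at each one? I fix the convention now: unless the sentence names something else, read every energy as electronic energy at B3LYP-D3(BJ)/def2-SVP in the gas phase and every barrier as measured from the separated molecules.

Shifts come first, one level at a time. In the calculation, set against B3LYP-D3(BJ)/def2-SVP, B3LYP/6-31G(d)//B3LYP-D3(BJ)/def2-SVP raises the barrier, counted from the separated molecules, by 4.5 kcal/mol; both barriers are in electronic energy in the gas phase. I move on to a second functional name, and there, set against B3LYP-D3(BJ)/def2-SVP, PBE0-D3(BJ)/def2-TZVP//B3LYP-D3(BJ)/def2-SVP raises the barrier, counted from the separated molecules, by 4.0 kcal/mol; both barriers are in electronic energy in the gas phase. Then I take the third functional name, which comes with two basis sets. For the first of them, set against B3LYP-D3(BJ)/def2-SVP, ωB97X-D/6-311+G(d,p)//B3LYP-D3(BJ)/def2-SVP raises the barrier, counted from the separated molecules, by 5.2 kcal/mol; both barriers are in electronic energy in the gas phase. For the second, set against B3LYP-D3(BJ)/def2-SVP, ωB97X-D/def2-TZVP//B3LYP-D3(BJ)/def2-SVP raises the barrier, counted from the separated molecules, by 9.0 kcal/mol; both barriers are in electronic energy in the gas phase.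

Now the barriers themselves, in the same order. I anchor on the geometry's own number, a barrier that comes to 20.0 kcal/mol above the separated molecules, in electronic energy at B3LYP-D3(BJ)/def2-SVP in the gas phase. The first single point carries a barrier that comes to 24.5 kcal/mol above the separated molecules, in electronic energy at B3LYP/6-31G(d)//B3LYP-D3(BJ)/def2-SVP in the gas phase. The second carries a barrier that comes to 24.0 kcal/mol above the separated molecules, in electronic energy at PBE0-D3(BJ)/def2-TZVP//B3LYP-D3(BJ)/def2-SVP in the gas phase. The third carries a barrier that comes to 25.2 kcal/mol above the separated molecules, in electronic energy at ωB97X-D/6-311+G(d,p)//B3LYP-D3(BJ)/def2-SVP in the gas phase. The fourth carries a barrier that comes to 29.0 kcal/mol above the separated molecules, in electronic energy at ωB97X-D/def2-TZVP//B3LYP-D3(BJ)/def2-SVP in the gas phase.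

One question is left: how far apart in energy do the two ends of the step lie? I go through the same order once more. The geometry's own level shows a reaction energy that comes to -14.2 kcal/mol between the separate, relaxed molecules of the two sides, in electronic energy at B3LYP-D3(BJ)/def2-SVP in the gas phase. The first single point shows a reaction energy that comes to -12.1 kcal/mol between the separate, relaxed molecules of the two sides, in electronic energy at B3LYP/6-31G(d)//B3LYP-D3(BJ)/def2-SVP in the gas phase. The second shows a reaction energy that comes to -15.7 kcal/mol between the separate, relaxed molecules of the two sides, in electronic energy at PBE0-D3(BJ)/def2-TZVP//B3LYP-D3(BJ)/def2-SVP in the gas phase. The third shows a reaction energy that comes to -17.0 kcal/mol between the separate, relaxed molecules of the two sides, in electronic energy at ωB97X-D/6-311+G(d,p)//B3LYP-D3(BJ)/def2-SVP in the gas phase. The fourth shows a reaction energy that comes to -13.4 kcal/mol between the separate, relaxed molecules of the two sides, in electronic energy at ωB97X-D/def2-TZVP//B3LYP-D3(BJ)/def2-SVP in the gas phase.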